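`[O:9]1[CH2:8][C@H:3]([O:6]C(C)=O)[C@@H:4]([C@@H:5]([O:10]C(=O)C)[C@@H:7]1[S:1][C@H]1[C@H]2CO[C@H](O2)/C(=N\C(N)=S)C1)[O:2]C(=O)C`

I start with what hangs on the ring. O10 sits on C5 and carries an acetyl group. O2 on C4 carries one too, and so does O6 on C3. S1 on C7 is a thioether link. It runs out to a bicyclic group with ring oxygens, and that group holds an imine whose nitrogen bears a thiocarbamoyl arm. C8 is a bare methylene. O9 is the ring oxygen, bonded to C7 and C8. Here is the whole molecule. `[O:9]1[CH2:8][C@H:3]([O:6]C(C)=O)[C@@H:4]([C@@H:5]([O:10]C(=O)C)[C@@H:7]1[S:1][C@H]1[C@H]2CO[C@H](O2)/C(=N\C(N)=S)C1)[O:2]C(=O)C` Start and end are drawn alike, with every bond kept. I read the moving part off the drawing: the ring C5-C7-O9-C8-C3-C4. Those ring atoms carry the motion. What happens here is a tetrahydropyran ring passing out of its chair. The acetyl groups and the sulfur ride along on it. The coordinates and energies stem from OrbMol v2, which is a neural network potential.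

The forecaster read the ring as a fully substituted pyranose-type chair, free of a substituent only at the C8 methylene, with the thioether S1 and the acetoxy oxygens O10 and O2 equatorial and only O6 axial. It began from the values for an unsubstituted oxygen ring, both for the climb to a half-chair-like transition region and for the twist-boat beyond it. The adjacent equatorial groups on C7, C5 and C4 sat gauche to one another, and it reasoned that twisting had to pass through eclipsing of those substituted bonds, which pushed the barrier up a little. Against that, the soft torsions around O9 and the unsubstituted C8 offered a pivot that cut the cost. It judged that a twist-boat tilting S1 toward axial would recover some stereoelectronic energy, and that the axial O6 could relax to a pseudo-equatorial orientation and ease its contact with the ring hydrogens. The acetates could rotate away from clashes and perhaps find favourable carbonyl contacts, while the bicyclic aglycone stayed mostly a spectator. It concluded that the twist-boat lay a little below that of the parent ring and that the barrier stayed near normal.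

I now read the ring itself. A chair lies at the start and a boat-like form at the end. The chair is the one in which O10 on C5 is equatorial, S1 on C7 is equatorial, O6 on C3 is axial and O2 on C4 is equatorial. A chair with an axial group need not be the lower of the ring's two chairs. The total pucker of the ring reads 0.58 Å at the saddle point, against 0.55 Å in the chair and 0.73 Å in the boat-like form. Numbers mean gas-phase electronic energy, measured from the starting minimum, if nothing else is said. The ring needs a climb of 6.4 kcal/mol in electronic energy to the saddle point, and it pays a barrier of 6.6 kcal/mol in free energy at 298 K, low modes after Grimme. The path began from one starting conformer. Counted from the start, the final form is 4.6 kcal/mol higher in electronic energy. In free energy at 298 K the end lies at 4.7 kcal/mol against the start. The potential was trained to match ωB97M-V/def2-TZVPD. I also read 1.8 kcal/mol in electronic energy for the reverse step. The step stops short of the opposite chair, which was not calculated. Now I hold the forecast against all this. The forecast of 10.0 kcal/mol for the barrier in electronic energy turned out 3.6 kcal/mol too high. For the end minus the start in electronic energy the forecast stood at 4.5 kcal/mol, 0.1 kcal/mol too low.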